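`O=[C:9]1[C@H:3]2[CH:11]=[CH:2][C@@:7](c3ccccc3)([O:6]1)[CH:8]=[C:5]2CO>>O=[C:9]=[O:6].OC[c:5]1[cH:3][cH:11][cH:2][c:7](-c2ccccc2)[cH:8]1`

`O=[C:9]1[C@@H:3]2[CH:11]=[CH:2][C@:7](C(F)(F)F)([O:6]1)[CH:8]=[C:5]2CO>>O=[C:9]=[O:6].OC[c:5]1[cH:3][cH:11][cH:2][c:7](C(F)(F)F)[cH:8]1`

The two reactions drawn here belong to one class: read from left to right, each is a retro-Diels-Alder loss of carbon dioxide from the bicyclic adduct of a 2-pyrone and an alkyne.

One group separates the two drawings: the phenyl member carries a phenyl group on C7, and the trifluoromethyl member carries a trifluoromethyl group on that same carbon. The rest of the skeleton is common to both. Each starting molecule is a bicyclic lactone with two bridgehead carbons, C3 and C7, and three bridges join them. One bridge is the lactone link: C9 is the carbonyl carbon tied to C3, and O6 is the ring oxygen tied to C7. Another bridge is the double bond between C11 and C2. The third is the double bond between C5 and C8, and C5 holds a hydroxymethyl group. Two bonds break, C3-C9 and C7-O6, and the whole lactone link leaves as carbon dioxide. In that small molecule, O6-C9 rises to a double bond beside the carbonyl already on C9. The changed group sits right on a reacting atom, the carbon at one end of C7-O6. C3, C11, C2, C7, C8 and C5 stay joined in their ring, which ends up as a benzene ring. That second product is a benzyl alcohol, with the hydroxymethyl group on C5, the varied group still on C7, and C8 between those two carbons.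

Both levels use one set of geometries, optimised at B3LYP-D3(BJ)/def2-SVP; either member's barrier starts from the reactant at its lowest located minimum; no lower barrier is named where the two lie within 1.0 kcal/mol; all barriers here are electronic energies in the gas phase.

For the phenyl member the barrier at B3LYP-D3(BJ)/def2-SVP is 10.2 kcal/mol, for the trifluoromethyl member it is 14.7 kcal/mol; the gap is 4.5 kcal/mol, and the lower barrier is the phenyl member's.

At ωB97M-V/def2-TZVP one finds a barrier of 15.1 kcal/mol for the phenyl member and of 20.2 kcal/mol for the trifluoromethyl member: the phenyl member has the lower barrier, by 5.1 kcal/mol.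

The phenyl member's barrier moves by +4.9 kcal/mol from B3LYP-D3(BJ)/def2-SVP to ωB97M-V/def2-TZVP, the trifluoromethyl member's by +5.5 kcal/mol: the gap (the trifluoromethyl member's barrier less the phenyl member's) goes from +4.5 kcal/mol to +5.1 kcal/mol and so moves by 0.6 kcal/mol.

For the 329 pairs counted in this class, which 247 reactions make up, a gap moves by 0.2 kcal/mol in the median where a barrier moves by 4.9 kcal/mol (sizes alone), and by 0.4 kcal/mol or less in eight pairs of ten; the order that is called at B3LYP-D3(BJ)/def2-SVP, in 129 pairs, stands at ωB97M-V/def2-TZVP in 118, is turned round in none and is too close to call in 11; this pair is one of those counted.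

When a further pair of the class is taken up, the gap at B3LYP-D3(BJ)/def2-SVP stands for the gap at ωB97M-V/def2-TZVP, give or take 0.4 kcal/mol in eight cases of ten; a barrier by itself moves by 4.9 kcal/mol in the median, at least twice as far as a gap (0.2 kcal/mol); the 0.4 kcal/mol comes from the spread of the gaps' moves and says nothing of the error of either level.

This pair's gap moves by 0.6 kcal/mol, beyond the allowance of 0.4 kcal/mol; and the order stands: the lower barrier is the phenyl member's at B3LYP-D3(BJ)/def2-SVP and at ωB97M-V/def2-TZVP.

How often such an estimate holds was counted on some computed cases of the class; for further cases it may hold less often.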